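`[Au+:5]<-1(<-[C:1]2N(c3c(cccc3C(C)C)C(C)C)C=CN2c2c(C(C)C)cccc2C(C)C)<-[C:2](#[C:3]1c1cc(ccc1[NH2:4])-c1csc(=O)[nH]1)C`

The C1-Au5 bond, the methyl group on C2 and the thiazolone ring on the benzene ring stand on both sides of the step. The start, a gold complex of an alkynyl aniline, passes to a gold-bearing indolium: `[Au+:5]<-1(<-[C:1]2N(c3c(cccc3C(C)C)C(C)C)C=CN2c2c(C(C)C)cccc2C(C)C)<-[C:2](#[C:3]1c1cc(ccc1[NH2:4])-c1csc(=O)[nH]1)C>>[Au:5]([C:3]1=[C:2]([NH2+:4]c2ccc(cc12)-c1[nH]c(=O)sc1)C)<-[C:1]1N(c2c(C(C)C)cccc2C(C)C)C=CN1c1c(C(C)C)cccc1C(C)C`. Arrows in the drawing mark ligand atoms that lend electrons to the metal, and arrows from neighbouring carbons stand for one side-on hold. At the start Au5 bears a bis(diisopropylphenyl) imidazolylidene carbene. As the drawing has it, C2-N4 forms while Au5-C2 breaks. The step is the closure of a five-membered ring by a neighbouring heteroatom on a gold-bound alkyne. The complex holds one positive charge in all, and no counterion was included. The neural network potential OrbMol v2 supplied both energies and geometries. At the end Au5 holds C1 and the vinyl carbon C3.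

The forecaster was given the drawing, the kind of step, the method and a note on the starting form, and no number. The forecaster read the start as a side-on gold complex of an internal alkyne, with a strongly donating carbene that tempered the cationic metal yet left it able to draw electron density from the triple bond. It judged that the isopropyl groups shielded the metal without hindering N4, which attacked anti to gold. Attack at C2 required gold to slip toward C3, a shift it thought suited to a substrate whose methyl-bearing C2 could carry positive character while C3 kept the metal. It placed the main cost in geometry, with the tether bending the alkyne and N4 reaching C2 at a poor angle, added the loss of conjugation and the pyramidalization at N4, allowed slight help from the heteroaryl group para to N4, and judged the barrier moderate. For the product it weighed the new carbon-nitrogen bond and the strong gold-vinyl bond against an ammonium-like centre with no base in the gas phase, lost aniline conjugation and incomplete indole aromaticity, and looked for only mild exothermicity. It pictured a fairly early to central saddle point with slippage largely complete, and took Au5-C2 from simple triangle geometry.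

OrbMol v2 approximates ωB97M-V/def2-TZVPD, and a small network trained at that level on similar steps corrected the electronic energies. Zero-point energy is left out of the electronic energies. The measure is gas-phase electronic energy, from the starting minimum. The path climbs to a saddle point 15.4 kcal/mol above the start. The path was traced from a single initial conformer. For the barrier the guess was 14.0 kcal/mol, 1.4 kcal/mol too low. Counted from the start, the final form is 3.5 kcal/mol lower. The guess for end minus start, -4.0 kcal/mol, ended up 0.5 kcal/mol too low. The final form faces 18.9 kcal/mol for the reverse step. Au5-C3 measures 2.08 Å at the top, against 2.27 Å at the outset and 2.04 Å at the finish. At the top C3-C2 measures 1.26 Å; it is 1.23 Å at the outset and 1.33 Å at the finish. At the outset the angle Au5-C3-C2 is 73°, at the top 107°, at the finish 129°. The angle C1-Au5-C3 is 176° at the top and 178° at the finish. C2-N4 is 2.29 Å at the top and 1.52 Å at the finish. The forecast of 2.05 Å for C2-N4 at the transition state was 0.24 Å too short. Au5-C2 stands at 2.73 Å at the top, against 2.25 Å at the outset and 3.06 Å at the finish. For Au5-C2 in the transition state the guess was 2.72 Å, 0.01 Å too short.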